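`CC(C)(C)/[CH:7]=[CH:1]/[CH:6]=[CH2:8].FC(F)[CH:3]=[O:2]`

Two bonds have to be made in this step, C7-C3 and C8-O2: `CC(C)(C)/[CH:7]=[CH:1]/[CH:6]=[CH2:8].FC(F)[CH:3]=[O:2]>>CC(C)(C)[C@H:7]1[CH:1]=[CH:6][CH2:8][O:2][C@H:3]1C(F)F`. What has to give way in return? C3-O2 drops to a single bond. C7-C1 drops to a single bond, C6-C8 drops to a single bond, and C1-C6 rises to a double bond. Walk around the product and you count a six-membered ring: C7, C1, C6, C8, O2 and C3. The tert-butyl group stands on C7, the difluoromethyl group on C3. The step drawn here, read from left to right, is a hetero-Diels-Alder reaction of a diene with a heterodienophile. In the calculation the transition state is endo, with the difluoromethyl group as the reference group, and its reacting atoms form a ring of six atoms.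

Now you want a number. How high is the barrier? And when somebody quotes you that number, where did they start counting, and with which method? Keep those questions in mind, because one saddle point can carry several barriers, all of them correct.

The setting, unless another is named: electronic energy, ωB97M-V/def2-TZVP//B3LYP-D3(BJ)/def2-SVP, the gas phase, with a barrier measured from the separated molecules. For this step the calculation gives a barrier of 22.6 kcal/mol at ωB97M-V/def2-TZVP//B3LYP-D3(BJ)/def2-SVP in the gas phase, in electronic energy, above the separated molecules.

Is that the only place you can start from? The two partners can also sit together as a complex, and that minimum at the reactant end of the path is a starting point of its own. Start there and the step has a barrier of 23.4 kcal/mol at ωB97M-V/def2-TZVP//B3LYP-D3(BJ)/def2-SVP in the gas phase, in electronic energy, above the complex of the two partners. How far apart do the two zeros lie at the level of the geometries? Counted from the complex of the two partners the barrier in electronic energy at B3LYP-D3(BJ)/def2-SVP in the gas phase is 3.8 kcal/mol higher than counted from the separated molecules. The depth of the complex is no sharp number here: in a double-zeta basis close partners borrow each other's basis functions, and that lowers both the complex and the transition state by a few kcal/mol against the separated molecules.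

What happens if you keep the geometries and change the method? With the saddle point and the minima on both sides kept as optimised at B3LYP-D3(BJ)/def2-SVP, the barrier in electronic energy above the separated molecules in the gas phase comes to 14.5 kcal/mol at B3LYP-D3(BJ)/def2-SVP, 21.5 kcal/mol at B3LYP-D3(BJ)/def2-TZVP, 22.3 kcal/mol at M06-2X/def2-TZVP, 13.1 kcal/mol at PBE0-D3(BJ)/def2-SVP and 22.6 kcal/mol at ωB97M-V/def2-TZVP. Now take the shifts one at a time. Going from B3LYP-D3(BJ)/def2-SVP to B3LYP-D3(BJ)/def2-TZVP//B3LYP-D3(BJ)/def2-SVP, in electronic energy in the gas phase, raises the barrier, counted from the separated molecules, by 7.0 kcal/mol. Next, going from B3LYP-D3(BJ)/def2-SVP to M06-2X/def2-TZVP//B3LYP-D3(BJ)/def2-SVP, in electronic energy in the gas phase, raises the barrier, counted from the separated molecules, by 7.8 kcal/mol. For the remaining method, going from B3LYP-D3(BJ)/def2-SVP to PBE0-D3(BJ)/def2-SVP//B3LYP-D3(BJ)/def2-SVP, in electronic energy in the gas phase, lowers the barrier, counted from the separated molecules, by 1.4 kcal/mol.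

Does a surrounding medium move the barrier? Here is the first case: going from the gas phase to a conductor-like polarizable continuum model of acetonitrile at B3LYP-D3(BJ)/def2-SVP, in electronic energy, moves the barrier, counted from the separated molecules, by 0.9 kcal/mol: the two values count as about the same. Then going from the gas phase to the SMD (solvation model based on density) continuum model of acetonitrile at B3LYP-D3(BJ)/def2-SVP, in electronic energy, raises the barrier, counted from the separated molecules, by 1.1 kcal/mol. Finally, going from the gas phase to a conductor-like polarizable continuum model of toluene at B3LYP-D3(BJ)/def2-SVP, in electronic energy, moves the barrier, counted from the separated molecules, by 0.5 kcal/mol: the two values count as about the same.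

And where does the step lead? The step shows a -23.6 kcal/mol reaction energy at B3LYP-D3(BJ)/def2-SVP in the gas phase, in electronic energy, between the minima at the two ends of the path. It also shows a -24.6 kcal/mol reaction energy at ωB97M-V/def2-TZVP//B3LYP-D3(BJ)/def2-SVP in the gas phase, in electronic energy, between the minima at the two ends of the path.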